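Look first at what sits on the reacting atoms: `C/[N+:8]([CH2-:2])=[CH:9]/c1ccc([N+](=O)[O-])cc1.C[C:6]#[CH:1]>>C[N:8]1[CH2:2][CH:1]=[C:6](C)[C@H:9]1c1ccc([N+](=O)[O-])cc1`. In the three-atom partner, C9 carries a para-nitrophenyl ring and one hydrogen and is drawn double to N8. C2 is a methylene end with the formal minus charge, and N8 between them holds the formal plus charge and a methyl group. In the other partner, C6 carries a methyl group and C1 a hydrogen. As drawn, from left to right, this step is a 1,3-dipolar cycloaddition of an azomethine ylide to an alkyne. Which bonds must change? C9-C6 forms and C2-C1 forms. C6-C1 is drawn triple on the left and double on the right, and N8-C9 goes from double to single. The product holds a five-membered ring, with the aryl ring and the methyl group on neighbouring ring carbons.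

What would you forecast from these structures alone? The forecaster judged this ylide to be a very energetic species. It reasoned that the reactivity of the ylide should outweigh the neutral character of the alkyne. The forecaster reasoned that the step would trade two pi bonds for two carbon-carbon sigma bonds. It thought that a start so high in energy should make the reaction energy especially negative. It also argued that bare electronic energy would push the value further down.

So how high is the saddle point? The level is ωB97M-V/def2-TZVP//B3LYP-D3(BJ)/def2-SVP in the gas phase, the energies are given in electronic energy and a barrier is counted from the separated molecules, unless something else is named. The calculation gives a barrier of 4.3 kcal/mol above the separated molecules, in electronic energy at ωB97M-V/def2-TZVP//B3LYP-D3(BJ)/def2-SVP in the gas phase. The blind forecast of 7.0 kcal/mol for the barrier in electronic energy above the separated molecules at ωB97M-V/def2-TZVP//B3LYP-D3(BJ)/def2-SVP in the gas phase turned out 2.7 kcal/mol too high.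

Is that the only number you can quote for this saddle point? Zero-point energy is the vibrational energy that a molecule keeps even at absolute zero. Include it and you reach a barrier of 5.6 kcal/mol above the separated molecules, in electronic energy with zero-point energy at ωB97M-V/def2-TZVP//B3LYP-D3(BJ)/def2-SVP in the gas phase. Enthalpy brings a barrier of 5.0 kcal/mol above the separated molecules, in enthalpy at ωB97M-V/def2-TZVP//B3LYP-D3(BJ)/def2-SVP in the gas phase. Turn to free energy and you meet a barrier of 17.1 kcal/mol above the separated molecules, in free energy (harmonic, 1 atm) at ωB97M-V/def2-TZVP//B3LYP-D3(BJ)/def2-SVP in the gas phase. The low modes get their own treatment in a barrier of 17.5 kcal/mol above the separated molecules, in free energy (low modes after Grimme, 1 atm) at ωB97M-V/def2-TZVP//B3LYP-D3(BJ)/def2-SVP in the gas phase. And the standard state? Pass to the other one and you read a barrier of 15.2 kcal/mol above the separated molecules, in free energy (harmonic, 1 M) at ωB97M-V/def2-TZVP//B3LYP-D3(BJ)/def2-SVP in the gas phase. The low-mode treatment there comes to a barrier of 15.6 kcal/mol above the separated molecules, in free energy (low modes after Grimme, 1 M) at ωB97M-V/def2-TZVP//B3LYP-D3(BJ)/def2-SVP in the gas phase.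

Where does the step lead? The path closes with a reaction energy that comes to -78.1 kcal/mol between the minima at the two ends of the path, in electronic energy at ωB97M-V/def2-TZVP//B3LYP-D3(BJ)/def2-SVP in the gas phase. The geometry calculation has a reaction energy that comes to -71.6 kcal/mol between the minima at the two ends of the path, in electronic energy at B3LYP-D3(BJ)/def2-SVP in the gas phase. The two sides show a reaction energy that comes to -83.1 kcal/mol between the separate, relaxed molecules of the two sides, in electronic energy at ωB97M-V/def2-TZVP//B3LYP-D3(BJ)/def2-SVP in the gas phase. The blind forecast of -57.0 kcal/mol for the reaction energy in electronic energy between the separate, relaxed molecules of the two sides at ωB97M-V/def2-TZVP//B3LYP-D3(BJ)/def2-SVP in the gas phase turned out 26.1 kcal/mol too high.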